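For the step `[H]/[N:2]=[NH+:8]\[CH-:4]C.N[CH:6]=O>>C[CH:4]([C:6](N)=O)[NH:8][NH2:2]`, which bonds change, and by how much and in which direction is its barrier corrected between two kinds of energy?

The bonds change in a ring of five reacting atoms at the saddle point: C4, C6, H6, N2 and N8. What changes in this step is this: a carbon-carbon bond forms, a hydrogen-nitrogen bond forms, a carbon-hydrogen bond breaks and a nitrogen-nitrogen double bond becomes a single bond; the class of this step holds steps that start from two molecules, taken from a public data set and computed anew, that share one pattern of such changes with it. The class takes in which changing bonds share an atom and leaves out all else in a structure; in size the members go up to 9 non-hydrogen atoms.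

One molecule, `[H]/[N:2]=[NH+:8]\[CH-:4]C`, is a neutral open chain of two nitrogens and two carbons. Its terminal nitrogen N2 bears one hydrogen and a double bond to N8. N8 bears one hydrogen and the formal positive charge, and a single bond joins it to C4. C4 bears the formal negative charge, one hydrogen and a methyl group. The other molecule, `N[CH:6]=O`, is formamide: its carbon C6 bears an amino group, a double bond to oxygen and the hydrogen H6. The carbon C4 of the chain and the carbonyl carbon C6 join, and C4-C6 forms. H6 passes from C6 to the terminal nitrogen: C6-H6 breaks and N2-H6 forms. In the same step N8-N2 drops to a single bond. In the product, `C[CH:4]([NH:8][NH2:2])[C:6](N)=O`, C4 bears the amide carbon C6, N2 is the end of a hydrazine unit with two hydrogens, and the formal charges on C4 and N8 are gone.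

In this class two molecules meet at the saddle point; level, geometries and harmonic frequencies: B3LYP-D3(BJ)/def2-SVP; ideal gases, 298.15 K, 1 atm each; barriers count from the separated molecules. The Gibbs free energy of activation is the electronic barrier plus the changes in zero-point energy and thermal enthalpy, plus the entropy term, which is minus the temperature times the change in entropy. The electronic barrier of this step, 24.0 kcal/mol, becomes 35.6 kcal/mol in free energy: the correction amounts to +11.6 kcal/mol. Taken alone the entropy term amounts to +13.0 kcal/mol; joining two freely moving molecules into one unit at the saddle point trades translation and rotation for vibration. 36 of this class's steps give a median correction of +9.2 kcal/mol; their middle four fifths span +8.4 kcal/mol to +10.7 kcal/mol; the step told here lies over that range. With 9.2 kcal/mol added, the electronic barrier met the barrier in free energy within 1.5 kcal/mol in at least four of five counted steps; the same serves for a further step of the class. Applied here the rule yields 33.2 kcal/mol, the calculation 35.6 kcal/mol; that leaves 2.4 kcal/mol, which is outside the margin.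

How often such an estimate holds was counted on some computed cases of the class; for further cases it may hold less often.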